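How high is the barrier for `C[N:6]=[N+:3]=[N-:1].C/[CH:2]=[CH:4]\C1CCC1>>C[N:6]1[N:3]=[N:1][C@@H:2](C)[C@H:4]1C1CCC1`, and what does its transition state look like?

The forecaster reasoned that the methyl group on C2 and the cyclobutyl group on C4 would tell the two ends of the double bond apart only weakly. The step drawn here, read from left to right, is a 1,3-dipolar cycloaddition of an azide to an alkene. Partner A is `C[N:6]=[N+:3]=[N-:1]`, which bears N1, N3 and N6, and partner B is `C/[CH:2]=[CH:4]\C1CCC1`, which bears C2 and C4. Now read the drawn structures with care. In the product N6 is joined to C4 and N1 to C2, so two bonds form and a ring of five atoms closes. The methyl group stays on N6, the methyl group stays on C2, and the cyclobutyl group stays on C4. C4-C2 and N6-N3 each drop to a single bond.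

With those changes in view, the forecaster expected the cost of the step to lie mainly in losing the pi bond of the alkene and in bending the azide. It reasoned that the cis arrangement of the two alkyl groups would add to that cost. It also reasoned that the cyclobutyl group would add to it.

Then come the lengths of the two new bonds. The forecaster expected both of them to be still long at the transition state. It mistook the terminal N1 for the more nucleophilic end, which in an azide is the substituted nitrogen, and it reasoned that the substituted N6 would be the harder end to reach. It concluded that N1-C2 would be slightly shorter than N6-C4. The forecaster pictured the alkene as only partly changed at that point, and it concluded that the transition state would be central.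

Now we can turn to the calculation. Its saddle point has a single imaginary frequency of 365i cm-1, and along the path the bonds change in one stage.

Look at the bond closing on N6. The optimised structure has an N6-C4 distance of 2.21 Å at the transition state. The forecast of 2.25 Å for N6-C4 turned out 0.04 Å too long, which counts as a hit. The other forming bond comes in with an N1-C2 distance of 2.11 Å. The forecast of 2.15 Å for N1-C2 turned out 0.04 Å too long, which counts as a hit. Put the two side by side: N1-C2 at the transition state, 2.11 Å, is shorter than N6-C4, 2.21 Å. For scale, the path ends with an N6-C4 distance of 1.47 Å at the product end of the path and an N1-C2 distance of 1.49 Å.

How much energy does it take to reach that structure? The setting, unless another is named: electronic energy, ωB97M-V/def2-TZVP//B3LYP-D3(BJ)/def2-SVP, the gas phase, with a barrier measured from the complex of the two partners. Bringing each partner into its saddle-point shape has a price, and the electronic distortion energy of partner A at B3LYP-D3(BJ)/def2-SVP in the gas phase, 21.7 kcal/mol, is larger than that of partner B, 8.1 kcal/mol. Against that price stands an electronic interaction energy of -16.2 kcal/mol between the two distorted partners at the transition state at B3LYP-D3(BJ)/def2-SVP in the gas phase. The climb from the separated molecules comes to a barrier of 13.6 kcal/mol above the separated molecules, in electronic energy at B3LYP-D3(BJ)/def2-SVP in the gas phase. Start from the encounter of the two instead, and the climb is a barrier of 18.1 kcal/mol above the complex of the two partners, in electronic energy at B3LYP-D3(BJ)/def2-SVP in the gas phase. The depth of the complex is no sharp number here: in a double-zeta basis close partners borrow each other's basis functions, and that lowers both the complex and the transition state by a few kcal/mol against the separated molecules. A continuum medium can be tried on the same structures. At B3LYP-D3(BJ)/def2-SVP, in electronic energy, a conductor-like polarizable continuum model of acetonitrile in place of the gas phase raises the barrier, counted from the separated molecules, by 1.3 kcal/mol. At B3LYP-D3(BJ)/def2-SVP, in electronic energy, the SMD (solvation model based on density) continuum model of toluene in place of the gas phase moves the barrier, counted from the separated molecules, by 0.2 kcal/mol: the two values count as about the same. Over the whole step the calculation has a -29.2 kcal/mol reaction energy between the minima at the two ends of the path, in electronic energy at ωB97M-V/def2-TZVP//B3LYP-D3(BJ)/def2-SVP in the gas phase. Now for the answer to your first question: the climb stands at a barrier of 23.0 kcal/mol above the complex of the two partners, in electronic energy at ωB97M-V/def2-TZVP//B3LYP-D3(BJ)/def2-SVP in the gas phase. The blind forecast of 20.0 kcal/mol for the barrier in electronic energy above the complex of the two partners at ωB97M-V/def2-TZVP//B3LYP-D3(BJ)/def2-SVP in the gas phase turned out 3.0 kcal/mol too low.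

That leaves your second question: what does the saddle point look like? Charges are IAO charges and bond orders are Wiberg bond orders in the IAO basis, at B3LYP-D3(BJ)/def2-SVP. The two forming bonds show an N6-C4 bond order of 0.30 at the transition state and an N1-C2 bond order of 0.37. Inside the partners the computed values are a C4-C2 bond order of 1.51, an N6-N3 bond order of 1.44 and an N3-N1 bond order of 2.05. Charge moves as well: partner A has taken up 0.09 e of charge at the transition state, and partner B has given up 0.09 e of charge at the transition state. The imaginary mode can be read bond by bond. Of the stretching of the two forming bonds in the imaginary mode, N6-C4 makes up 38%, and of the stretching of the two forming bonds in the imaginary mode, N1-C2 makes up 62%. Progress can be put in percentages too. N6-C4 stands at 31% of its change in bond order at the transition state, and N1-C2 stands at 38% of its change in bond order. The two forming bonds have made 34% of their change in bond order on average. The blind forecast that the transition state would be central does not hold: this is an early transition state.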